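Which bonds have to be made and broken in `C[C:3]([CH3:6])=[CH:7][C-:5](C)[N+:10]#[C:1]c1cc(F)cc(F)c1>>C[C:3](=[CH2:6])/[CH:7]=[C:5](C)\[N:10]=[CH:1]\c1cc(F)cc(F)c1`?

H6-C1 forms and H6-C6 breaks, and H6 is the one atom that changes its partner.

As drawn, from left to right, this step is a [1,6] shift of hydrogen from a methyl group, cis to the dipole on the far carbon of the vinyl group, to the nitrile carbon of a C-vinyl nitrile ylide, giving a 2-azatriene.

Read the reactant along its chain, beginning at C6. The chain from C6 to C1 runs through C3, C7, C5 and N10. C6 is a methyl carbon, and H6 is one of its three hydrogens. C6 stands on C3, which also bears a second methyl group and a double bond to C7. C7 carries one hydrogen and a single bond to C5. C5 bears a methyl group and the formal negative charge, and it is bonded to N10, which bears the formal positive charge. N10 is joined by a triple bond to C1. C1 bears no hydrogen at all; its one substituent is a phenyl ring with fluorine at both meta positions.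

Now the right side of the arrow. C1 bears the former H6 beside its phenyl ring. N10 holds a single bond to C5 and a double bond to C1, and both formal charges are gone. C6-C3 rises to a double bond, and C6 now stands as a methylene end. C3-C7 drops to a single bond. C7-C5 rises to a double bond.

In the steps of this class one molecule passes through the saddle point; either barrier is a height above the reactant at its lowest located minimum; energies, harmonic frequencies and geometries are from B3LYP-D3(BJ)/def2-SVP, gas phase.

The energy that vibrations keep at absolute zero, the zero-point energy, differs between starting point and saddle point: that difference is added to the electronic barrier.

The correction of -2.6 kcal/mol carries this step's electronic barrier, 10.4 kcal/mol, to the barrier with zero-point energy, 7.8 kcal/mol.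

The median of the corrections over 166 counted steps of this class is -2.2 kcal/mol; between -2.5 kcal/mol and -2.0 kcal/mol lie four of five; the step told here lies under that range.

Taking 2.2 kcal/mol off the electronic barrier of each of these steps gave the one with zero-point energy to within 0.3 kcal/mol in at least four cases in five: the margin to keep.

On this step the rule predicts 8.2 kcal/mol, the calculation finds 7.8 kcal/mol, 0.4 kcal/mol away, outside the margin.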